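`C[N+:7](=[CH2:9])[N-:8]C(=O)C(F)(F)F.C1CC1[CH:6]=[CH2:5]>>C[N:7]1[CH2:9][CH2:5][C@H:6](C2CC2)[N:8]1C(=O)C(F)(F)F`

`C[N+:7](=[CH2:9])[N-:8]C(=O)C(F)(F)F.COC(=O)O[CH:6]=[CH2:5]>>COC(=O)O[C@H:6]1[N:8](C(=O)C(F)(F)F)[N:7](C)[CH2:9][CH2:5]1`

Each of the two reactions drawn here, read from left to right, is a 1,3-dipolar cycloaddition of an azomethine imine to an alkene.

The cyclopropyl member and the methoxycarbonyloxy member share the same dipole, a chain of the three atoms C9, N7 and N8. Its methylene carbon C9 is double-bonded to N7, which carries a methyl group and a formal positive charge. N8 carries a trifluoroacetyl group and a formal negative charge. The two members also share the reacting part of the alkene: a terminal methylene carbon, C5, double-bonded to C6, which bears one hydrogen and one substituent. In each reaction, C9-C5 forms and N8-C6 forms. C9-N7 drops to a single bond, and C5-C6 drops to a single bond. As drawn, no bond breaks, and the formal charges on N7 and N8 are gone in the product.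

The one group that is changed stands directly on C6, an atom at which a new bond forms. In the cyclopropyl member it is a saturated three-membered carbon ring, joined to C6 through one of its ring carbons. In the methoxycarbonyloxy member, an oxygen atom joins C6 to a carbonyl carbon that also holds a methoxy group. Each product is a saturated five-membered ring with two adjacent nitrogen atoms. Its ring atoms run in the sequence N7, C9, C5, C6, N8, and C6 is a stereocentre.

Electronic energy and the gas phase apply to every barrier here; for either member a barrier is the height above the separated molecules; no structure is optimised anew for either level: the geometries are those of B3LYP-D3(BJ)/def2-SVP; a gap is called only where it is larger than 1.0 kcal/mol. At M06-2X/def2-TZVP, the cyclopropyl member has a barrier of 8.6 kcal/mol and the methoxycarbonyloxy member one of 10.2 kcal/mol, a gap of 1.6 kcal/mol with the cyclopropyl member as the lower. At ωB97M-V/def2-TZVP the barrier is 8.2 kcal/mol for the cyclopropyl member and 9.7 kcal/mol for the methoxycarbonyloxy member: the cyclopropyl member has the lower barrier, by 1.5 kcal/mol. With the change of level the cyclopropyl member's barrier moves by -0.4 kcal/mol and the methoxycarbonyloxy member's by -0.5 kcal/mol; the methoxycarbonyloxy member's barrier less the cyclopropyl member's makes a gap of +1.6 kcal/mol before the change and of +1.5 kcal/mol after, a move of 0.1 kcal/mol. With 242 pairs of 267 reactions of this class counted, a gap moves by 0.2 kcal/mol in the median where a barrier moves by 0.7 kcal/mol (sizes alone), and by 0.4 kcal/mol or less in eight pairs of ten; the order that is called at M06-2X/def2-TZVP, in 189 pairs, stands at ωB97M-V/def2-TZVP in 182, is turned round in none and is too close to call in 7; this pair is one of those counted. When a further pair of the class is taken up, what the gap is at M06-2X/def2-TZVP serves as the estimate at ωB97M-V/def2-TZVP, and eight of ten stay within 0.4 kcal/mol of that; the barriers themselves move at least twice as far: 0.7 kcal/mol in the median against 0.2 kcal/mol; what is counted is what the change of level does to a pair's gap, not the error of either level. This pair's own move of the gap, 0.1 kcal/mol, lies within the 0.4 kcal/mol that covers eight cases of ten; the cyclopropyl member has the lower barrier at M06-2X/def2-TZVP and at ωB97M-V/def2-TZVP alike: the order holds.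

How often such an estimate holds was counted on some computed cases of the class; for further cases it may hold less often.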